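`[CH:6]#[N+:4][CH2-:8].C[C:2](C)=[N:5]C(F)(F)F`

Two methyl groups sit on C2 of `C[C:2](C)=[N:5]C(F)(F)F`, and a trifluoromethyl group sits on N5, the atom joined to C2 by the double bond. C2 carries no hydrogen, and N5 has the trifluoromethyl carbon as its one substituent, with three fluorines on that carbon. The other molecule, `[CH:6]#[N+:4][CH2-:8]`, is a chain of two carbons with a nitrogen between them, and hydrogen is its sole substituent: C6 bears one hydrogen, C8 bears two, and N4 bears none. As drawn, C6 stands at a triple bond to N4, N4 carries a formal positive charge, and C8 carries a formal negative charge, which leaves the molecule neutral overall. The reaction as drawn is `[CH:6]#[N+:4][CH2-:8].C[C:2](C)=[N:5]C(F)(F)F>>C[C:2]1(C)[CH:6]=[N:4][CH2:8][N:5]1C(F)(F)F`. The step drawn here, read from left to right, is a 1,3-dipolar cycloaddition of a nitrile ylide to an imine.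

The two carbon ends of the ylide, C6 and C8, meet the two atoms of the imine double bond, C2 and N5. Two bonds form. C6-C2 forms between the carbon with one hydrogen and the carbon with two methyl groups. C8-N5 forms between the methylene end and the nitrogen with the trifluoromethyl group. C2-N5 drops to a single bond. N4-C8 is drawn as a single bond on both sides of the arrow. The drawing shows no bond breaking outright.

The product `C[C:2]1(C)[CH:6]=[N:4][CH2:8][N:5]1C(F)(F)F` is a five-membered ring, and its atoms run in the order C2, C6, N4, C8, N5 and back to C2. In this ring C2 keeps its two methyl groups and now has bonds to C6 and N5. C6 keeps its one hydrogen and stands at a double bond to N4. C8 is a methylene group between the two nitrogens, and N5 keeps its trifluoromethyl group. The product is drawn with formal charges on none of its atoms.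

Counted from the complex of the two partners, the energies are electronic, at B3LYP-D3(BJ)/def2-SVP in the gas phase; how far a bond has come is measured by the share made of its change in Wiberg bond order from end to end of the path. The barrier comes to 7.1 kcal/mol, the reaction energy to -55.1 kcal/mol. At the saddle point C6-C2 measures 2.14 Å (bond order 0.35) and C8-N5 measures 2.61 Å (bond order 0.15). 26%: so far, on the mean, the two forming bonds have come at the saddle point; over 34 steps of the class, computed alike, the median is 26%, and the middle eight tenths run from 25% to 27%: this step lies at that median. Cut in two at their median reaction energy, -56.4 kcal/mol, these steps stand so: the more downhill half has its saddle points at a median of 26%, the other half at 26%: within a point of each other: in this class the two halves do not part; this step is of the less downhill half. Three classes, computed alike and ordered by their median reaction energies, each with that median and, behind it, the median of how far the bonds have come at its saddle points: this step's own class, 34 steps: -56.4 kcal/mol, 26%; 32 steps of the kind a 1,3-dipolar cycloaddition of a nitrone to a thiocarbonyl group: -15.2 kcal/mol, 34%; 338 steps of the kind a four-electron ring opening of a 1-azetine: -6.2 kcal/mol, 47%. On a next step of this step's class allow for one point to either side of the class's median: eight of ten or more of its steps lie within that.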